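`[CH2:9]=[O+:8][O-:2].Brc1ccc([CH:3]=[CH2:4])cc1>>Brc1ccc([CH:3]2[CH2:9][O:8][O:2][CH2:4]2)cc1`

`[CH2:9]=[O+:8][O-:2].c1csc([CH:3]=[CH2:4])c1>>c1csc([CH:3]2[CH2:9][O:8][O:2][CH2:4]2)c1`

The pair shown is made of two reactions of a single class: from left to right as drawn, a 1,3-dipolar cycloaddition of a carbonyl oxide to an alkene each time.

Both reactions share one left-hand partner, the carbonyl oxide with the chain C9, O8, O2, in which C9 and O8 are doubly bonded, O8 carries a positive formal charge and O2 a negative one. Beside it on each left-hand side stands an alkene, with C3 doubly bonded to the methylene carbon C4. Each right-hand side is one neutral molecule. That molecule holds a saturated ring of five atoms, three of them carbons and two of them adjacent oxygens. For the 4-bromophenyl member and the 2-thienyl member alike, C9-C3 forms and O2-C4 forms as new bonds, while C9-O8 drops to a single bond and C3-C4 drops to a single bond. The ring runs C3, C9, O8, O2, C4 and back to C3.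

The one change between the members is the group on C3. In the 4-bromophenyl member it is a benzene ring, joined to C3 through one ring carbon, with bromine on the ring carbon opposite. In the 2-thienyl member it is a thiophene ring, joined to C3 through the ring carbon next to sulfur. On the left-hand side this group stands directly on the alkene carbon C3; on the right-hand side it stands on that atom again, now a ring carbon bonded to C9 and C4.

At neither level is a structure relaxed again: reactants and products stand as optimised at B3LYP-D3(BJ)/def2-SVP; the four reaction energies are electronic energies, computed for the gas phase; lower means further towards the negative; at 1.0 kcal/mol or less apart, two reaction energies are too close to call; both reaction energies are defined alike: the difference between the separate, relaxed molecules of the two sides, with the left-hand side subtracted.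

For the reaction energy at B3LYP/def2-SVP the calculation returns -59.6 kcal/mol for the 4-bromophenyl member and -58.2 kcal/mol for the 2-thienyl member: the 4-bromophenyl member is lower in reaction energy by 1.4 kcal/mol.

The reaction energies at B3LYP-D3(BJ)/def2-SVP are -64.6 kcal/mol (the 4-bromophenyl member) and -63.0 kcal/mol (the 2-thienyl member); the two differ by 1.6 kcal/mol, with the 4-bromophenyl member the lower.

Subtracting the 4-bromophenyl member's reaction energy from the 2-thienyl member's gives the energy of a formal exchange: the 2-thienyl member's reaction forwards, the 4-bromophenyl member's backwards.

The 4-bromophenyl member's reaction energy shifts by -5.0 kcal/mol between B3LYP/def2-SVP and B3LYP-D3(BJ)/def2-SVP; the 2-thienyl member's shifts by -4.8 kcal/mol; the difference was +1.4 kcal/mol and becomes +1.6 kcal/mol: a change of 0.2 kcal/mol.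

For this class the count runs over 196 pairs, which draw on 175 reactions: a pair's difference changes by a median of 0.3 kcal/mol, against 5.0 kcal/mol for a reaction energy alone, both as sizes; in eight pairs out of ten the change is 0.7 kcal/mol or less; ranking is possible at B3LYP/def2-SVP for 127 pairs: at B3LYP-D3(BJ)/def2-SVP the ranking comes out the same in 123, opposite in none, too close to call in 4; this pair was itself counted.

Given a further pair from this class, estimate the difference at B3LYP-D3(BJ)/def2-SVP by the one at B3LYP/def2-SVP; eight times out of ten the two lie within 0.7 kcal/mol; of the 127 ranked pairs the ranking survives in 123; one reaction energy alone shifts by 5.0 kcal/mol in the median, at least double the 0.3 kcal/mol of a difference; the counts compare one setting with the other and give no verdict on either level.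

For this pair the rule is off by 0.2 kcal/mol, a miss within the 0.7 kcal/mol that covers eight pairs in ten; at B3LYP/def2-SVP as at B3LYP-D3(BJ)/def2-SVP, the lower reaction energy belongs to the 4-bromophenyl member.

How often such an estimate holds was counted on some computed cases of the class; for further cases it may hold less often.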